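A: The forecaster saw the drawn structures and the set of changing bonds, and none of the calculation's numbers. This is the step: `c1ccc[c:11](=[O:8])[nH:3]1.CC(C)(C)O[C@@:1](Oc1ccccc1)([N@@H+:9]1CCc2nnc(Cc3ccccc3)n2CC1)[O-:2]>>CC(O[C@@:1]([N:9]1CCn2c(nnc2CC1)Cc1ccccc1)([OH:2])Oc1ccccc1)(C)C.c1cc[c:11]([n:3]c1)[OH:8]`

A: The drawing shows a proton relay by way of 2-pyridone which converts a zwitterionic tetrahedral adduct into the neutral form.

B: What can be read off the drawing?

A: In the substrate, N9 carries H9 and a positive charge, and O2 on C1 carries a negative charge. In the pyridone, N3 carries H3 and C11 carries O8. O2-H3 and H9-O8 form; N9-H9 and N3-H3 break.

B: What barrier did the forecaster reason toward?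

A: The forecaster reasoned that separated charges on nearby centres would be very costly in the gas phase. It expected their neutralisation to release a great deal of energy. It expected the barrier to be mostly the cost of compressing the ring of contacts and moving the protons. It also expected zero-point and thermal corrections to erode that barrier.

B: And the two forming bonds?

A: The forecaster reasoned that the alkoxide was by far the strongest base present. It expected that pull to put H3 close to O2 at the saddle. The forecaster reasoned that O8 would become strongly basic only once N3 had lost H3. It expected H9 to stay closer to N9, with a short contact to O8.

B: How high is the barrier in the calculation?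

A: Geometries and energies were produced by a neural network potential, OrbMol v2. Barriers start from the reactant-side minimum, in gas-phase free energy (298 K and 1 atm, low modes treated after Grimme); at the start of the path the molecules form a single complex. Computed, the step has a barrier of 3.2 kcal/mol. The blind guess of 3.0 kcal/mol for the barrier proved 0.2 kcal/mol too low. The start is one located arrangement of the partners, in one conformer, which need not be the lowest.

B: Now the two bonds that break. How long are they?

A: The reactant has an N9-H9 separation of 1.05 Å at the reactant end of the path and N3-H3 at 1.04 Å in the path's first minimum. N9-H9 in the transition structure, 1.21 Å, is shorter than N3-H3, 1.30 Å.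

B: How far have the bonds changed at the transition state?

A: The bond orders are Wiberg's, computed with GFN2-xTB. The saddle point has a bond order of 0.52 for N9-H9 in the transition structure and a bond order of 0.41 for N3-H3. At the carbon-oxygen bonds the calculation finds a bond order of 1.14 for C1-O2 and a bond order of 1.32 for O8-C11.

B: Now O2-H3.

A: The product has O2-H3 measuring 1.00 Å at the path's end. The saddle point carries a bond order of 0.46 for O2-H3 in the transition state and O2-H3 at 1.19 Å in the transition state. The forecast of 1.10 Å for O2-H3 proved 0.09 Å too short.

B: And the bond to O8?

A: On this side the product has H9-O8 of length 1.00 Å at the product end. The optimised saddle point shows a bond order of 0.36 for H9-O8 at the saddle point and H9-O8 at 1.29 Å in the transition structure. The guess of 1.35 Å for H9-O8 proved 0.06 Å too long. The potential stands in for ωB97M-V/def2-TZVPD. A shift fitted to DFT on related steps lowered the energy of the saddle point by three tenths of a kcal/mol.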